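Which bonds change in the step `COC(=O)[C:3]1=[C:7](c2cccc(C#N)c2)[C@H:8]2O[C@@H:9]1[CH:4]=[CH:6]2>>COC(=O)[c:3]1[c:7](-c2cccc(C#N)c2)[cH:8]o[cH:9]1.[CH:6]#[CH:4]`, and how high is its barrier?

A methyl ester group sits on C3, and a phenyl ring sits on C7, with a cyano group meta to the point of attachment on that ring. In the reactant `COC(=O)[C:3]1=[C:7](c2cccc(C#N)c2)[C@@H:8]2[CH:6]=[CH:4][C@H:9]1O2`, these two substituted carbons are joined by the C7-C3 double bond. C8 is bonded to C7, and C9 is bonded to C3. Each of these two bridgehead carbons bears one hydrogen and the bridging oxygen. C6 is bonded to C8, and C4 is bonded to C9. Each of these two carbons bears one hydrogen and no other group, and they are joined by the C4-C6 double bond. The carbons C3, C7, C8, C6, C4 and C9 make up a six-membered ring, and the oxygen spans C8 and C9 as a one-atom bridge.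

As drawn, from left to right, this step is a retro-Diels-Alder loss of an alkyne from a 7-oxanorbornadiene to a furan.

The two single bonds C8-C6 and C9-C4 break, and these are the only links between the C4 and C6 pair and the rest of the bicycle. The oxygen keeps its bonds to C8 and C9. C8-C7 rises to a double bond, C3-C9 rises to a double bond, and C7-C3 drops to a single bond. C4-C6 rises to a triple bond. The new ring of `COC(=O)[c:3]1[cH:9]o[cH:8][c:7]1-c1cccc(C#N)c1` is five-membered and holds C3, C7, C8, C9 and the oxygen. The ester group stays on C3 and the aryl group on C7, while C8 and C9 each bear one hydrogen beside the oxygen. The other product, `[CH:6]#[CH:4]`, holds C4 and C6, each with its hydrogen.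

Counted from the reactant at its lowest located minimum: electronic energies, gas phase, geometries from B3LYP-D3(BJ)/def2-SVP throughout. This step's barrier reads 40.0 kcal/mol at B3LYP/def2-SVP and 39.7 kcal/mol at B3LYP-D3(BJ)/def2-SVP, a move by -0.3 kcal/mol. The class's own record, 153 steps computed alike: a median move of -0.1 kcal/mol, eight of ten from -0.5 kcal/mol to +0.7 kcal/mol: this step lies inside that span. The class's median move, -0.1 kcal/mol, is small: what counts on a next step of this class computed alike is the allowance: the barrier at B3LYP/def2-SVP with the median added came within 0.8 kcal/mol of the barrier at B3LYP-D3(BJ)/def2-SVP in eight of ten or more of these steps. For this step the sum is 39.9 kcal/mol and the barrier at B3LYP-D3(BJ)/def2-SVP 39.7 kcal/mol: 0.2 kcal/mol apart, within the allowance.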